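A: What the forecaster could see was the pair of drawn structures, `C[CH2:1][c:5]1nn[nH:4][cH:8]1` and `C[CH2:1][C@@H:8]1[C:5]#[N+][N-][NH:4]1`, the bonds that change, and the method. What it could see nothing of was any energy, any length, any frequency from the calculation.

B: Then read the structures for me as they are drawn.

A: The reactant is a five-membered ring with three nitrogens and two carbons, and the ethyl group hangs on C5 through C1. In the product the ethyl group hangs on C8. C1-C5 breaks and C1-C8 forms. C1, C5 and C8 make up a ring of three atoms at the saddle point.

B: And the product ring?

A: As drawn, C8 has become a saturated stereocentre carrying the ethyl group, C5 carries a triple bond to a positively charged nitrogen, and the next nitrogen carries the negative charge.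

B: How did the forecaster argue toward a barrier?

A: The forecaster reasoned that the shift would have to undo the stabilised five-membered heterocycle. It expected the product to be an awkward ring with a linear triple-bonded unit and separated formal charges. The forecaster argued that C8 would offer no lone pair and no empty orbital to receive the migrating carbon. It also held that a plain alkyl group should migrate less readily than hydrogen or aryl. From all this it expected a very high barrier.

B: And the position of the saddle point?

A: The forecaster thought the product would lie well above the reactant, so it expected a late transition state. It expected both partial bonds of the bridge to be long, and it guessed that the breaking bond would be the longer of the two.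

B: Now the geometry that the calculation gives.

A: The calculated saddle point shows 1.85 Å for C1-C8 and 1.99 Å for C1-C5 at the transition state. For reference, the calculation gives C1-C5 measuring 1.50 Å at the reactant end of the path and C1-C8 measuring 1.54 Å at the product end of the path. The saddle point carries a single imaginary frequency of 510i cm-1.

B: How far have the two bonds changed there?

A: A convention comes in here: by bond order is meant the Wiberg bond order in the IAO basis, by charge the IAO charge, at B3LYP-D3(BJ)/def2-SVP. The calculation gives a C1-C8 bond order of 0.56 at the transition state and a C1-C5 bond order of 0.40. As a summary of both, on average the two forming and breaking bonds stand at 60% of their change in bond order.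

B: Does the path pause anywhere?

A: According to the calculation, along the path the bonds change in one stage.

B: What about the charge on C5, the carbon that the ethyl group leaves?

A: The calculation gives 0.05 e on C5 at the reactant end of the path and then -0.21 e on C5 at the transition state.

B: Then the energies. Which convention?

A: For all energies, barriers are counted from the minimum at the reactant end of the path; unless something else is named they are given in electronic energy, in the gas phase, at M06-2X/def2-TZVP//B3LYP-D3(BJ)/def2-SVP. The calculation gives a barrier of 97.0 kcal/mol in electronic energy above the minimum at the reactant end of the path at M06-2X/def2-TZVP//B3LYP-D3(BJ)/def2-SVP in the gas phase.

B: And the far end of the path?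

A: There the calculation gives a reaction energy of 82.6 kcal/mol in electronic energy between the minima at the two ends of the path at M06-2X/def2-TZVP//B3LYP-D3(BJ)/def2-SVP in the gas phase.

B: Take the guesses one at a time. The height?

A: On the height, the blind forecast of 78.0 kcal/mol for the barrier in electronic energy above the minimum at the reactant end of the path at M06-2X/def2-TZVP//B3LYP-D3(BJ)/def2-SVP in the gas phase came out 19.0 kcal/mol too low.

B: The position along the path?

A: On that point, the blind forecast that the transition state would be late does not hold: the transition state is central.

B: The bond to C8?

A: For the new bond, the blind forecast of 1.92 Å for C1-C8 at the transition state came out 0.07 Å too long, which counts as a hit.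

B: And the bond to C5?

A: For that one, the forecast of 2.08 Å for C1-C5 came out 0.09 Å too long, which counts as a hit.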